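`C#C[C@@H:1]1[CH:6]=[CH:7][CH2:3]1`

C1-C3, C1-C6, C6-C7 and C7-C3 are the bonds at stake in `C#C[C@@H:1]1[CH:6]=[CH:7][CH2:3]1>>C#C/[CH:1]=[CH:6]/[CH:7]=[CH2:3]`. As drawn, from left to right, this step is an electrocyclic ring opening of a cyclobutene. The reactant is a ring of four carbon atoms, joined in the sequence C1, C6, C7, C3 and back to C1, with an ethynyl group attached outside the ring. Three of the ring bonds are drawn single: C1-C6, C7-C3 and C1-C3. C6-C7 is the double bond of the ring. C1 bears one hydrogen and the ethynyl group, and with its two different ring neighbours it is a stereocentre, drawn with a defined configuration. C6 and C7 each bear one hydrogen. C3 is a methylene carbon with two hydrogens and no other substituent. The carbon-carbon triple bond of the ethynyl group is drawn unchanged on both sides of the arrow, and its atoms carry no labels. The reacting atoms are the four ring carbons, and one molecule makes up each side of the arrow. C1-C3, the ring bond that shares no atom with C6-C7, breaks. No bond forms between atoms that were unbonded in the reactant. C1-C6 rises to a double bond, C7-C3 rises to a double bond, and C6-C7 drops to a single bond. The product is an open chain of six carbon atoms with no ring. New in it are the double bonds C1-C6 and C7-C3, and the ethynyl group and C7 are drawn trans across C1-C6. C1 is now a doubly bonded carbon and no longer a stereocentre, and C3 is now a terminal methylene end. Every hydrogen is drawn on the carbon that bore it in the reactant. In this class one molecule passes through the saddle point; level, geometries and harmonic frequencies: B3LYP-D3(BJ)/def2-SVP; an ideal gas, 298.15 K, 1 atm; barriers count from the reactant at its lowest located minimum. A Gibbs free energy of activation adds to the electronic barrier the changes in zero-point energy, thermal enthalpy and, times minus the temperature, entropy. The barrier goes from 28.4 kcal/mol in electronic energy to 26.6 kcal/mol in free energy: by -1.8 kcal/mol. Over 208 counted reactions of the class: a median of -1.8 kcal/mol, -2.5 kcal/mol to -1.3 kcal/mol for four in five; here it lies inside that range. A margin of 0.7 kcal/mol around the electronic barrier less 1.8 kcal/mol took in at least four in five of these reactions: keep it for a further reaction. 28.4 kcal/mol less 1.8 kcal/mol leaves 26.6 kcal/mol; computed: 26.6 kcal/mol; the gap, 0.0 kcal/mol, lies inside the margin.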